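`Cl[C:1]#[N+:3][O-:8].CCS(=O)(=O)[C:2]#[N:5]`

A chlorine sits on C1 in `Cl[C:1]#[N+:3][O-:8]`, and C1 is triple-bonded to N3, which carries a formal positive charge. O8 is bonded to N3 alone and carries a formal negative charge.

An ethylsulfonyl group sits on C2 in `CCS(=O)(=O)[C:2]#[N:5]`: its sulfur, which also bears two oxygens and an ethyl group, is bonded directly to C2. C2 is triple-bonded to N5, and N5 is bonded to C2 alone.

What does the whole step look like? It is drawn as `Cl[C:1]#[N+:3][O-:8].CCS(=O)(=O)[C:2]#[N:5]>>CCS(=O)(=O)[c:2]1[o:8][n:3][c:1](Cl)[n:5]1`.

The step drawn here, read from left to right, is a 1,3-dipolar cycloaddition of a nitrile oxide to a cyano group.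

Which atoms of the two molecules join? Two bonds form. C1-N5 forms between the carbon that bears the chlorine and the terminal nitrogen of the cyano group. O8-C2 forms between the terminal oxygen and the carbon that bears the sulfonyl group.

What does the drawing of the product `CCS(=O)(=O)[c:2]1[n:5][c:1](Cl)[n:3][o:8]1` hold? It has a ring of five atoms: C2, O8, N3, C1 and N5. C1-N3 and C2-N5, each triple in the reactants, are ring bonds there, and the formal charges on N3 and O8 are gone.

No structure was relaxed in a solvent model: each such model acts on the gas-phase geometries as they are; a barrier is counted from the separated molecules; all barriers rest on electronic energies from B3LYP-D3(BJ)/def2-SVP.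

This step's barrier is 2.4 kcal/mol in the gas phase and 6.2 kcal/mol in a conductor-like polarizable continuum model of acetonitrile: the change of medium shifts the barrier by +3.8 kcal/mol.

In the class as counted, 66 steps, a median shift of +3.7 kcal/mol is found, and a span of +2.7 kcal/mol to +5.1 kcal/mol for eight of ten; this step is one of the counted; it lies within that span.

Where a further step of this class comes in, the barrier in the gas phase plus 3.7 kcal/mol serves as the estimate of the one in the conductor-like model of acetonitrile, in most cases within 1.4 kcal/mol, the span's greatest distance from the median; no error of a continuum model is in that margin, only the spread of the shift.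

With this step's own numbers the rule reads 2.4 kcal/mol plus 3.7 kcal/mol, or 6.1 kcal/mol; the calculation in the conductor-like model of acetonitrile gives 6.2 kcal/mol; the two lie 0.1 kcal/mol apart, inside the margin; the barrier in the gas phase, left as it is, lies 3.8 kcal/mol from the value computed in the conductor-like model of acetonitrile.

How often such an estimate holds was counted on some computed cases of the class; for further cases it may hold less often.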